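In `O=[S@@:3]1[CH2:7][CH:4]=[CH:9][C@H:2](c2ccoc2)[O:6]1>>O=[S:3]=[O:6].c1cc(/[CH:2]=[CH:9]\[CH:4]=[CH2:7])co1`, the groups at the reacting atoms can be read from the left-hand side: C2 carries one hydrogen and a furan ring, bound through a furan carbon one atom removed from the furan oxygen, and it is joined to O6; S3 carries an exocyclic oxygen and is joined to O6 and to the methylene carbon C7.

The step drawn here, read from left to right, is a retro-hetero-Diels-Alder loss of sulfur dioxide from a sultine to a diene.

The reactant is a six-membered ring of S3, O6, C2, C9, C4 and C7, with a carbon-carbon double bond between C4 and C9, each of which carries one hydrogen. Both S3 and C2 are drawn as stereocentres. The product side holds two separate molecules. One is sulfur dioxide, which contains S3 and O6. The other is an open-chain diene with the methylene carbon C7 at one terminus and C2, bearing the furan ring, at the other. C7-S3 breaks, and C2-O6 breaks. C4-C9 drops to a single bond. C7-C4 rises to a double bond, C9-C2 rises to a double bond, and O6-S3 rises to a double bond. The new C9-C2 double bond is drawn with the furan ring and C4 on the same side.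

The two levels differ in how the energy is computed, not in the structures: the geometries are those of B3LYP-D3(BJ)/def2-SVP; a reaction energy is the difference between the separate, relaxed molecules of the two sides; the comparison is of electronic energies in the gas phase.

From M06-2X/def2-TZVP to ωB97M-V/def2-TZVP this step's reaction energy goes from 9.2 kcal/mol to 8.0 kcal/mol; the shift is -1.2 kcal/mol.

Within the class, over 326 counted steps, the shift has a median of -2.0 kcal/mol, eight of ten from -2.5 kcal/mol to -1.1 kcal/mol; this step, one of those counted, lies inside that span.

As to a further step of the class, the class's rule gives that step's reaction energy at ωB97M-V/def2-TZVP as the one at M06-2X/def2-TZVP less 2.0 kcal/mol, give or take 0.9 kcal/mol, as far as that span reaches from the median; what the margin covers is the shift's spread among the counted steps, not the error of either level.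

For this step the rule yields 9.2 kcal/mol less 2.0 kcal/mol, that is 7.2 kcal/mol, against 8.0 kcal/mol at ωB97M-V/def2-TZVP, a gap of 0.8 kcal/mol, inside the margin.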